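`C1[C@H:7]([CH3:8])[C@@H:4]1[CH:1]=[O:2]`

Look first at what sits on the ring. The substrate is a cyclopropane in which two neighbouring ring carbons carry something. C4 holds an aldehyde group, made up of C1 and O2. C7, right next to it, holds a methyl group, whose carbon is C8 and whose hydrogen H8 is the one that travels. The third ring carbon is a plain methylene with no label and no group on it. The aldehyde oxygen and the methyl hydrogen are the two ends that have to meet. The reaction as drawn is `C1[C@H:7]([CH3:8])[C@@H:4]1[CH:1]=[O:2]>>C([CH:7]=[CH2:8])/[CH:4]=[CH:1]/[OH:2]`.

Reading across the arrow, the changes can be counted. The O2-H8 bond forms. The C8-H8 bond breaks. The ring bond C7-C4 breaks as well. C8-C7 rises to a double bond, C4-C1 rises to a double bond, and C1-O2 drops to a single bond. The two ring bonds to the unlabelled methylene stay in place, and that carbon now links C7 to C4 in an open chain. That chain has a terminal alkene at one end and an enol at the other. C8 starts as a methyl carbon with three hydrogens and ends as a terminal methylene with two. O2 starts as a carbonyl oxygen and ends as the oxygen of a hydroxyl group on a double bond. C7, C4 and C1 each hold one hydrogen on both sides of the arrow. The atom count is the same on both sides, so this is an isomerisation: one molecule in, one molecule out. At the transition state the reacting atoms form a ring of six atoms.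

What would one guess from this alone? The forecaster reasoned that a hydrogen passing from carbon to oxygen through a cyclic array of six atoms should go over one saddle in a single stage. It expected the transition state to sit near the middle of the path. The forecaster argued that the C8-H8 bond would have to weaken before O2 could take the hydrogen, so C8-H8 should change ahead of O2-H8. The forecaster thought that opening the small ring should ease the climb, but that a strong methyl carbon-hydrogen bond should still cost energy. It reasoned that the hydrogen would have to reach across the ring, and that this should add to the climb.

Now for the calculation. Barriers are counted from the minimum at the reactant end of the path; unless something else is named they are given in electronic energy, in the gas phase, at B3LYP-D3(BJ)/def2-SVP. For the bonds, the charges are IAO charges and the bond orders are of Wiberg's kind, in the IAO basis.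

Three bonds are worth watching along the way: the new one at oxygen, the one at the methyl carbon and the ring bond. 3% into the stretch of the path in which the bonds change, the electronic energy at B3LYP-D3(BJ)/def2-SVP in the gas phase stands at 20.3 kcal/mol above the minimum at the reactant end of the path; O2-H8 is 1.93 Å long (bond order 0.03), C8-H8 is 1.10 Å long (0.91), C7-C4 is 1.69 Å long (0.84).

Where on that stretch is the top of the hill? The transition state comes at 53% of the stretch of the path in which the bonds change. And how high is it? The calculation gives a 58.5 kcal/mol barrier in electronic energy above the minimum at the reactant end of the path at B3LYP-D3(BJ)/def2-SVP in the gas phase. Beside that stands a 62.8 kcal/mol barrier in electronic energy above the minimum at the reactant end of the path at ωB97M-V/def2-TZVP//B3LYP-D3(BJ)/def2-SVP in the gas phase. On the height of the climb, the blind forecast of 33.0 kcal/mol for the barrier in electronic energy above the minimum at the reactant end of the path at B3LYP-D3(BJ)/def2-SVP in the gas phase came out 25.5 kcal/mol too low. The blind forecast that the transition state would be central holds: judged by how far the bond changes have come, the transition state is central.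

Do the bonds move one after the other or as a group? Three marks along the stretch speak to that: C8-H8 is half changed at 50% of the stretch of the path in which the bonds change, O2-H8 is half changed at 51% of that stretch, and C7-C4 is half changed at 48% of that stretch. At the transition state, C8-H8 and O2-H8 are about equally far along, and at the transition state, C7-C4 and C8-H8 are about equally far along. As to the sequence, the blind forecast that C8-H8 would change before O2-H8 along the path stays open: the calculation does not settle it. The forecast that the path would run in one stage holds: the path runs in one stage.

Past the top, the same three bonds are the ones to read again. 75% into the stretch of the path in which the bonds change, the electronic energy at B3LYP-D3(BJ)/def2-SVP in the gas phase stands at 51.2 kcal/mol above the minimum at the reactant end of the path; O2-H8 is 0.99 Å long (bond order 0.76), C8-H8 is 1.88 Å long (0.09), C7-C4 is 2.10 Å long (0.14). At 75% of that stretch the path is not yet at its end: the energy there lies 43.1 kcal/mol above the minimum at the product end of the path. The whole step carries an 8.1 kcal/mol reaction energy in electronic energy between the minima at the two ends of the path at B3LYP-D3(BJ)/def2-SVP in the gas phase.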